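On seeing `[CH:9]#[N+:5][CH2-:4].c1coc(C[C:2]#[CH:3])n1>>c1coc(C[C:2]2=[CH:3][CH:9]=[N:5][CH2:4]2)n1`, the forecaster thought of a very reactive dipole meeting an alkyne that nothing activates. As drawn, from left to right, this step is a 1,3-dipolar cycloaddition of a nitrile ylide to an alkyne. Partner A is `[CH:9]#[N+:5][CH2-:4]`, which bears C4, N5 and C9, and partner B is `[CH:3]#[C:2]Cc1ncco1`, which bears C2 and C3.

What must change can be read from the drawing. Two new bonds form, C9-C3 and C4-C2, and they close a five-membered ring made of C2, C3, C9, N5 and C4. C3-C2, drawn triple in partner B, drops to a double bond, and so does N5-C9, drawn triple in partner A. C4 ends as a methylene group of the new ring. A second methylene group links C2 to another five-membered ring, which holds one nitrogen and one oxygen and is drawn alike on both sides.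

How high should the climb be? The forecaster reasoned that a dipole of this class has a small gap between its frontier orbitals and those of a simple alkyne. The forecaster assumed that the substituent on C2 would act mainly as a weakly releasing alkyl group, since the methylene link would insulate the ring. The forecaster concluded that the barrier above the complex should be a low one.

Which of the two new bonds should be the shorter at the saddle point? The forecaster pictured C4 as the nucleophilic end of the dipole and C9 as the electrophilic end, which is probably mistaken, since the nucleophilic end of a simple nitrile ylide is usually the nitrile carbon, here C9. It reasoned from that picture that a bond from C4 to C2 would place the developing negative character on the terminal C3, the less substituted and more accessible position. The forecaster expected the alkyl group on C2 to add a little stabilization there, a mistake in its reasoning, since electron release tends to destabilize nearby negative charge. On the forecaster's premises, the saddle point should have C4 closer to C2 than C9 to C3, though not extremely so.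

Where on the path should the saddle point lie? The forecaster argued that a low barrier and a strongly exothermic reaction should place it early. It reasoned that two new sigma bonds and a conjugated ring would pay for that release of energy. Both forming bonds should then still be long.

How high is the climb? Unless something else is named, barriers are counted from the complex of the two partners and given in electronic energy, in the gas phase, at ωB97M-V/def2-TZVP//B3LYP-D3(BJ)/def2-SVP. The calculation gives a barrier that comes to 13.1 kcal/mol in electronic energy above the complex of the two partners at ωB97M-V/def2-TZVP//B3LYP-D3(BJ)/def2-SVP in the gas phase. The blind forecast of 8.0 kcal/mol for the barrier in electronic energy above the complex of the two partners at ωB97M-V/def2-TZVP//B3LYP-D3(BJ)/def2-SVP in the gas phase lies 5.1 kcal/mol under the calculated value. The balance of the whole step is a reaction energy that comes to -91.9 kcal/mol in electronic energy between the minima at the two ends of the path at ωB97M-V/def2-TZVP//B3LYP-D3(BJ)/def2-SVP in the gas phase.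

How close do the reacting carbons come? For the bond to the terminal carbon of partner B, the optimised structure has a C9-C3 distance of 2.44 Å at the transition state. The forecast of 2.52 Å for C9-C3 is 0.08 Å longer than the calculated value and counts as a hit. At the substituted carbon the same structure has a C4-C2 distance of 2.45 Å. The forecast of 2.30 Å for C4-C2 is 0.15 Å shorter than the calculated value and counts as a hit. In the ring of the product the pair comes to a C9-C3 distance of 1.47 Å at the product end of the path and a C4-C2 distance of 1.51 Å.

What do the bonds look like at that point? Charges are IAO charges and bond orders are Wiberg bond orders in the IAO basis, at B3LYP-D3(BJ)/def2-SVP. The new bonds stand at a C9-C3 bond order of 0.23 at the transition state and a C4-C2 bond order of 0.21. Of the bonds already present, the structure has a C3-C2 bond order of 2.64 and an N5-C4 bond order of 1.48. Between the partners, partner A has given up 0.09 e of charge at the transition state, and partner B has taken up 0.09 e of charge at the transition state.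

How far along is the step? The path has a single stage. C9-C3 has made 20% of its change in bond order at the transition state, and C4-C2 has made 21% of its change in bond order. C4-C2 and C9-C3 are about equally far along at the transition state. The two forming bonds have made 20% of their change in bond order on average at the transition state. The blind forecast that the transition state would be early holds: the transition state is early.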